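What happens to the barrier and to the transition state of this ring closure when the fluoro group on the aldehyde partner is replaced by a 2-fluorophenyl group?

The fluoro member is drawn as `C/[CH:4]=[CH:9]/[CH:8]=[CH:2]/Cl.FC[CH:3]=[O:1]>>C[C@@H:4]1[CH:9]=[CH:8][C@H:2](Cl)[O:1][C@@H:3]1CF`, and the 2-fluorophenyl member as `C/[CH:4]=[CH:9]/[CH:8]=[CH:2]/Cl.Fc1ccccc1C[CH:3]=[O:1]>>C[C@H:4]1[CH:9]=[CH:8][C@@H:2](Cl)[O:1][C@H:3]1Cc1ccccc1F`. The diene `C/[CH:4]=[CH:9]/[CH:8]=[CH:2]/Cl` serves in both; the aldehyde changes from `[O:1]=[CH:3]CF` to `[O:1]=[CH:3]Cc1ccccc1F`. In each member two bonds form, C4-C3 and C2-O1, and a six-membered ring holding O1 closes. C3-O1 drops to a single bond, C9-C8 rises to a double bond, and C4-C9 and C8-C2 drop to single bonds. The carbon carrying the changed group is bonded directly to C3, an atom that gains a bond. The group itself neither gains nor loses a bond in this step.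

Three things are open. How high is the barrier in each member? What does each transition state look like? Where does each step end?

The barrier comes first. Unless something else is named, barriers are counted from the separated molecules and given in electronic energy, in the gas phase, at ωB97M-V/def2-TZVP//B3LYP-D3(BJ)/def2-SVP. Each member's transition state is the endo one; the exo paths are not compared here. From the fluoro member to the 2-fluorophenyl member the barrier in electronic energy above the separated molecules at ωB97M-V/def2-TZVP//B3LYP-D3(BJ)/def2-SVP in the gas phase goes up by 2.4 kcal/mol, from 22.3 kcal/mol to 24.7 kcal/mol.

Now the transition states. Bond orders are Wiberg bond orders in the IAO basis, at B3LYP-D3(BJ)/def2-SVP. C4-C3 is the new bond at C3, the atom beside the carbon that carries the changed group, and it is the bond to ask about to begin with. How does it stand against C2-O1, the new bond at the carbonyl oxygen? At the transition state of the fluoro member, C4-C3 is further along than C2-O1, and C4-C3 is further along than C2-O1 at the transition state of the 2-fluorophenyl member.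

How long is each of these two bonds, and what share of its change in bond order has each made? The two members are about the same in the C4-C3 distance, the C2-O1 distance, the share of its change in bond order that C4-C3 has made and the share of its change in bond order that C2-O1 has made, all at the transition state. Where does the saddle point lie along the path? In the calculation, the transition state is central in both members.

Each member ends in its ring product, `C[C@@H]1C=C[C@H](Cl)O[C@@H]1CF` for the fluoro member and `C[C@H]1C=C[C@@H](Cl)O[C@H]1Cc1ccccc1F` for the 2-fluorophenyl member. For the end of the step, the reaction energy in electronic energy between the separate, relaxed molecules of the two sides at ωB97M-V/def2-TZVP//B3LYP-D3(BJ)/def2-SVP in the gas phase for the 2-fluorophenyl member, -27.9 kcal/mol, is higher than that for the fluoro member, -30.1 kcal/mol.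

The final comparison returns to the barrier: the barrier in electronic energy above the separated molecules at B3LYP-D3(BJ)/def2-SVP in the gas phase for the fluoro member, 16.6 kcal/mol, is lower than that for the 2-fluorophenyl member, 19.6 kcal/mol.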